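Study notes on one step, two molecules closing to a ring. Start with what the forecaster could see: the structures, the bonds that change, the level, the medium and the question asked. It could not see a single number from the calculation.

So, the structures first. Partner A is `CO[C:5](C)=[C:2]=O`, which bears C2 and C5, and partner B is `C[CH:1]=[O:6]`, which bears C1 and O6. C5 carries a methoxy group and a methyl group, and C1 carries a methyl group and a hydrogen. C5 is double-bonded to C2, and C2 is double-bonded to an oxygen of its own. C1 is double-bonded to O6. Two bonds form: C5-C1 and C2-O6. C5-C2 drops to a single bond, and C1-O6 drops to a single bond. The product has a four-membered ring.

Now the forecast. The forecaster reasoned that the central carbon C2 was the electrophilic site and that the lone pair on O6 was the natural nucleophile toward it. It expected a short C2-O6 distance at the transition state. The forecaster reasoned that the methoxy group on C5 would push electron density into that end of the molecule. It thought that this would make C5 a better partner for C1 (a mistaken argument, since a pi donor enriches the far carbon, here C2, rather than its own) and would slightly blunt C2. The forecaster assumed that C5-C1 would stay long, since it joins two substituted centers and uses what the forecaster mistook for the less polarizable pi system (the carbon-carbon pi bond is in fact more polarizable than that of a carbonyl). The methyl groups on C5 and C1 should keep that distance long as well. The forecaster concluded from the two distances that the transition state would be central. It judged the carbonyl of the aldehyde to be only modestly electrophilic. It reasoned that no catalyst or solvent would be there to stabilize a separation of charge. It expected the barrier of an uncatalyzed thermal ring closure of this kind.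

On to the calculation, and to the geometry of the saddle point. The carbon-carbon contact comes out as a C5-C1 distance of 2.56 Å at the transition state. The forecast of 2.45 Å for C5-C1 was 0.11 Å too short, which counts as a hit. The carbon-oxygen contact comes out as a C2-O6 distance of 1.82 Å. The forecast of 1.85 Å for C2-O6 was 0.03 Å too long, which counts as a hit. In the finished ring the optimised structure has a C5-C1 distance of 1.56 Å at the product end of the path and a C2-O6 distance of 1.36 Å.

How far have the bonds come at the saddle point? The charges are IAO charges and the bond orders are of Wiberg's kind, in the IAO basis, at B3LYP-D3(BJ)/def2-SVP. The new bonds stand at C5-C1 with a bond order of 0.18 at the transition state and C2-O6 with a bond order of 0.41. The two old double bonds stand at C5-C2 with a bond order of 1.38 and C1-O6 with a bond order of 1.50. C5-C1 has covered 19% of the way to its product bond order, and C2-O6 has covered 38% of the way to its product bond order. On average the two forming bonds stand at 28% of their change in bond order. The same structure carries a synchronicity of 0.66 at the transition state. Along the path the bonds change in one stage. The blind forecast that the transition state would be central does not hold: the transition state is early.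

How much charge has crossed between the two molecules by then? Partner A has taken up 0.04 e of charge at the transition state, and partner B has given up 0.04 e of charge at the transition state.

Energies come at the end of these notes. Barriers are counted from the complex of the two partners; unless something else is named they are given in electronic energy, in the gas phase, at PBE0-D3(BJ)/def2-SVP//B3LYP-D3(BJ)/def2-SVP. For the whole step there is a reaction energy in electronic energy between the minima at the two ends of the path at PBE0-D3(BJ)/def2-SVP//B3LYP-D3(BJ)/def2-SVP in the gas phase that comes to -43.9 kcal/mol. How high is the climb, and what goes into it? The 17.8 kcal/mol of electronic energy to distort partner A, the 3.3 kcal/mol of electronic energy to distort partner B and the electronic interaction energy of -10.3 kcal/mol between them add up to the barrier of 10.8 kcal/mol in electronic energy above the separated molecules at B3LYP-D3(BJ)/def2-SVP in the gas phase. The figure to remember for this step is a barrier of 15.4 kcal/mol in electronic energy above the complex of the two partners at PBE0-D3(BJ)/def2-SVP//B3LYP-D3(BJ)/def2-SVP in the gas phase. The blind forecast of 28.0 kcal/mol for the barrier in electronic energy above the complex of the two partners at PBE0-D3(BJ)/def2-SVP//B3LYP-D3(BJ)/def2-SVP in the gas phase was 12.6 kcal/mol too high.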